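`C[B:2](C)[CH2:7][C:5](C)=[O:4]>>C[B:2](C)[O:4][C:5](C)=[CH2:7]`

`C[B:2](C)[CH2:7][C:5](C1CC1)=[O:4]>>C[B:2](C)[O:4][C:5](C1CC1)=[CH2:7]`

The two reactions drawn here belong to one class: read from left to right, each is a 1,3-shift of boron from carbon to oxygen in an alpha-boryl ketone.

The single change between the two structures is the group on C5: a methyl group in the methyl member, a cyclopropyl ring bonded through one of its carbons in the cyclopropyl member. Each reactant is a ketone whose carbonyl carbon C5 carries O4 as a double-bonded oxygen and is joined to the methylene carbon C7. C7 in turn bears a boron atom, B2, with two methyl groups. In both members the B2-O4 bond forms and the B2-C7 bond breaks; C5-O4 drops to a single bond and C7-C5 rises to a double bond. The changed group sits on neither end of the bonds that form or break: C5 stands next to C7 and to O4, the atoms that these bonds join to boron. Each product is a boron enolate, with B2 on O4 and C7 as a methylene end double-bonded to C5, which still bears the methyl group or the cyclopropyl ring.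

Every barrier below is an electronic energy at B3LYP-D3(BJ)/def2-SVP; one set of geometries, from the gas phase, serves both media; for either member a barrier is the height above the reactant at its lowest located minimum; no lower barrier is named where the two lie within 1.0 kcal/mol. In the gas phase one finds a barrier of 9.7 kcal/mol for the methyl member and of 11.1 kcal/mol for the cyclopropyl member: the two lie 1.4 kcal/mol apart, and the methyl member has the lower barrier. For the methyl member the barrier in a conductor-like polarizable continuum model of toluene is 10.2 kcal/mol, for the cyclopropyl member it is 11.3 kcal/mol; the gap is 1.1 kcal/mol, and the lower barrier is the methyl member's. Between the gas phase and the conductor-like model of toluene the two barriers move by +0.5 kcal/mol (the methyl member) and +0.2 kcal/mol (the cyclopropyl member): the gap (the cyclopropyl member's barrier less the methyl member's) goes from +1.4 kcal/mol to +1.1 kcal/mol and so moves by 0.3 kcal/mol. For the 30 pairs counted in this class, which 35 reactions make up, the same change of medium moves a barrier by 0.5 kcal/mol in the median and a pair's gap by 0.3 kcal/mol, sizes without sign; eight of ten gaps move by 0.8 kcal/mol or less; of the 23 pairs whose gap is called in the gas phase, the order in the conductor-like model of toluene is the same in 22, the reverse in none and too close to call in 1; the class's count takes in this pair too. Should a further pair of this class come up, the estimate of the gap in the conductor-like model of toluene is the gap in the gas phase, to within 0.8 kcal/mol in eight cases of ten; the barriers themselves move somewhat further: 0.5 kcal/mol in the median against 0.3 kcal/mol, less than twice as far; these numbers leave aside how near the continuum model comes to the truth. Here the gap moves by 0.3 kcal/mol, which is within the allowance of 0.8 kcal/mol; and the order stands: the lower barrier is the methyl member's in the gas phase and in the conductor-like model of toluene.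

How often such an estimate holds was counted on some computed cases of the class; for further cases it may hold less often.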